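I read the step as drawn: `[Pd:5]<-1([Br:6])([c:2]2ccccc2Cc2c(C)nn3c(C)nnc3c2)(<-[CH2:4]=[CH:1]1C#N)<-[C:3]1N(c2c(cccc2C)C)C=CN1c1c(C)cccc1C>>[Pd:5]1<-2(<-[cH]3[c:2]2([CH2:4][C@@H:1]1C#N)c(ccc3)Cc1cc2nnc(C)n2nc1C)([Br:6])<-[C:3]1N(c2c(C)cccc2C)C=CN1c1c(cccc1C)C`. I begin at the far end, at the fused pair of rings, with nitrogen in both and a methyl on each. A methylene carbon links that pair to a benzene ring. That ring reaches the metal through C2. Then I look at what else sits on the metal. In the starting complex Pd5 bears a dixylyl imidazolylidene carbene and bromide. The alkene is there too, with C4 at its unsubstituted end and C1 carrying the cyano group. What happens here is the shift of an aryl carbon from palladium to a bound alkene. Now I mark the changes. In the drawing C2-C4 forms while Pd5-C4 breaks and Pd5-C2 loosens. The neural network potential OrbMol v2 gave both geometries and energies. I check the start and the end. The alkene starts near the plane of the other ligands, so no turn from an upright form is in the barrier. On Pd5, C2 lies opposite Br6 at the start and C1 opposite C3 at the end; rearranged forms were not computed. The ring that moved stays on Pd5 at the end, side-on through C2 and its neighbour.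

The forecaster was given the structures, the type of step, the method and a remark on the start, but no number. The forecaster reasoned that the carbene, a strong donor opposite the alkene, weakened the alkene's hold and pushed electron density onto palladium, while the cyano group let the alkene take that density back and stay fairly well held. It took the barrier to come mainly from the migration of C2 to C4, a favourable choice, as C4 was the less hindered carbon and palladium would finish on C1 beside the cyano group. The bromide was a weak partner for C2, it judged, and so the Pd5-C2 bond was not especially weak; a neutral metal, less electrophilic than a cationic one, pushed the barrier up moderately. It reasoned that the benzylic group beside C2 and the xylyl flanks added some compression, though a twist of the aryl ring would help it migrate. It pictured the top of the climb as an early-to-middle four-centre structure, with the Pd5-C2 bond stretched only a little. It judged that the product traded a pi bond for a carbon-carbon sigma bond, but that its weak, strained contact with the arene held the exothermicity to a moderate level.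

Now the calculation. How far has the new bond come at the transition state? In the reactant form C2-C4 is 2.69 Å, at the saddle point 1.96 Å, in the product form 1.51 Å. On C2-C4 at the saddle the forecaster gave 2.05 Å, which is 0.09 Å too long. What does C2 do on the metal? Pd5-C2 runs from 2.03 Å in the reactant form to 2.14 Å at the saddle. The forecast of 2.13 Å for Pd5-C2 in the transition structure turned out 0.01 Å too short. When does C4 let go? In the reactant form Pd5-C4 is 2.31 Å, at the transition state 2.31 Å, in the product form 2.85 Å. What happens to the old alkene link? C1-C4 runs from 1.36 Å through 1.43 Å in the transition state to 1.53 Å. Does C1 take up the metal? Pd5-C1 passes from 2.10 Å at the saddle point to 2.07 Å in the product form. I check the carbene and the bromide as well. Pd5-C3 goes from 2.03 Å in the reactant form to 2.07 Å in the transition structure and to 2.12 Å in the product form. At the transition state Pd5-Br6 measures 2.47 Å; it is 2.54 Å in the reactant form and 2.43 Å in the product form. OrbMol v2 was fitted to ωB97M-V/def2-TZVPD; a small network trained at this level on similar steps corrected its electronic energies. I turn to the energies now. Gas-phase electronic energy is meant, measured from the first minimum. I read off a 10.6 kcal/mol barrier. One starting conformer stands behind the barrier. For the barrier the guess was 16.0 kcal/mol, 5.4 kcal/mol too high. I also note 25.6 kcal/mol for the reverse step. The step ends 15.0 kcal/mol below its start. For the end minus the start the guess was -9.0 kcal/mol, 6.0 kcal/mol too high.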